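The forecaster's first sight was this: `C=[C:2](C)[CH:6](O)[NH:1][CH:4]=[O:9]>>[O+:9]#[C-:4].[H]/[N:1]=[CH:6]/O.C=[CH:2]C`. The forecaster thought of one costly motion.

I read the structures myself. H4 sits on C4, the formyl carbon. C4 is bonded to N1 and to O9. C6 carries the hydroxyl group and is bonded to N1 and to C2. C2 carries a methyl group and a methylene end. So three bonds must break: C4-H4, C6-C2 and N1-C4. One bond must form: C2-H4. Five of the six named atoms form a ring at the transition state.

The forecaster reasoned that C4-H4 was a strong bond. It reasoned that N1-C4 had partial double-bond character to give up. The forecaster argued that H4 had to reach a substituted alkene carbon, and that this would force a compact ring of reacting atoms. The forecaster concluded that breaking three bonds at once would be costly, and it expected a barrier to match. The forecaster reasoned that the heavy-atom bonds must stretch substantially before H4 could complete its transfer. The transition state should therefore be late. At that point C4-H4 should be elongated and C2-H4 should still be long.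

Now I turn to the energy of the step. The level is ωB97M-V/def2-TZVP//B3LYP-D3(BJ)/def2-SVP in the gas phase and the energies are given in electronic energy, unless something else is named; a barrier is counted from the minimum at the reactant end of the path. On the geometries optimised at B3LYP-D3(BJ)/def2-SVP, the saddle point's and those of the minima on both sides, the barrier in electronic energy above the minimum at the reactant end of the path in the gas phase comes to 80.8 kcal/mol at B3LYP-D3(BJ)/def2-SVP, 85.9 kcal/mol at M06-2X/def2-TZVP and 85.8 kcal/mol at ωB97M-V/def2-TZVP. The blind forecast of 58.0 kcal/mol for the barrier in electronic energy above the minimum at the reactant end of the path at ωB97M-V/def2-TZVP//B3LYP-D3(BJ)/def2-SVP in the gas phase was 27.8 kcal/mol too low. Next comes a reaction energy in electronic energy between the minima at the two ends of the path at ωB97M-V/def2-TZVP//B3LYP-D3(BJ)/def2-SVP in the gas phase that comes to 18.8 kcal/mol.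

Now the formyl hydrogen. The optimised structures give a C4-H4 distance of 1.12 Å at the reactant end of the path and a C4-H4 distance of 1.62 Å at the transition state. The forecast of 1.35 Å for C4-H4 was 0.27 Å too short.

The receiving carbon is C2. The path has a C2-H4 distance of 1.10 Å at the product end of the path and a C2-H4 distance of 1.22 Å at the transition state. The forecast of 1.45 Å for C2-H4 was 0.23 Å too long.

I commit to C6-C2 next. The calculation has a C6-C2 distance of 1.53 Å at the reactant end of the path and a C6-C2 distance of 2.07 Å at the transition state. For N1-C4 I read an N1-C4 distance of 1.37 Å at the reactant end of the path and an N1-C4 distance of 1.61 Å at the transition state.

Lengths done, I turn to electrons. The charges are IAO charges and the bond orders are of Wiberg's kind, in the IAO basis, at B3LYP-D3(BJ)/def2-SVP. Around H4 I find a bond order of 0.61 for C2-H4 at the transition state and a bond order of 0.28 for C4-H4. The bond order of N1-C4 at the transition state, 0.79, is larger than that of C6-C2, 0.40. Two bonds change in order alone. At the saddle point I read a bond order of 2.07 for C4-O9 at the transition state and a bond order of 1.29 for C6-N1.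

I check the charges on the two carbons that hold H4. For C2 I find C2 with a charge of 0.00 e at the reactant end of the path and C2 with a charge of -0.12 e at the transition state. For the formyl carbon I find C4 with a charge of 0.30 e at the reactant end of the path and C4 with a charge of 0.17 e at the transition state.

How far has each bond come? C4-H4 stands at 68% of its change in bond order, and C2-H4 stands at 65% of its change in bond order. C4-H4 and C2-H4 are about equally far along at the transition state. C6-C2 stands at 59% of its change in bond order at the transition state, and N1-C4 stands at 36% of its change in bond order. C4-H4 is further along than N1-C4 at the transition state. The four forming and breaking bonds have made 57% of their change in bond order on average at the transition state, with a synchronicity of 0.88 at the transition state. Along the path the bonds change in one stage.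

One question remains, the look of the saddle point. The blind forecast that the transition state would be late does not hold: the transition state is central.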